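Start with what sits at the reacting atoms in `c1ccc(C(c2ccccc2)[S@H+:4][SiH2-:6])cc1>>c1ccc(C(c2ccccc2)[S:4][SiH3:6])cc1`: sulfur S4 carries a diphenylmethyl group, a single carbon bearing two phenyl rings, and the silicon Si6 bonded to S4 carries two hydrogens of its own. As drawn, from left to right, this step is a shift of a hydrogen from sulfur to silicon in the Lewis adduct of a silylene with a single thiol molecule, the second half of the insertion into the S-H bond, computed in the gas phase.

What do you have on the left? One molecule, neutral overall, with two formal charges inside it: a plus on S4 and a minus on Si6. Where is the hydrogen that matters? It is H4, drawn on S4. Now count the electrons at Si6 for yourself: three bonds and a minus charge mean a lone pair on that silicon. The left-hand drawing also specifies a configuration at S4.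

What do you have on the right? Again one molecule, a neutral sulfide in which S4 joins the diphenylmethyl group to a silyl group. You will find no formal charge anywhere in it, and the right-hand drawing specifies no configuration at S4.

Which bonds must change? Follow H4. On the product side, Si6-H4 is a new bond, and it makes H4 the third hydrogen on Si6. S4-H4 is gone, which leaves S4 with two bonds and Si6 with four.

In this class one molecule becomes another; both reaction energies are differences between the reactant and the product, each at its lowest located minimum, product side less reactant side; the level is B3LYP-D3(BJ)/def2-SVP in the gas phase, for geometries and harmonic frequencies too; each species counts as an ideal gas at 1 atm, 298.15 K; what is called the entropy term is minus the temperature times the change of entropy: plus where entropy is lost, minus where it is gained. The electronic reaction energy of this step, -43.6 kcal/mol, becomes -41.4 kcal/mol in free energy: the correction amounts to +2.2 kcal/mol. By itself the entropy term is +1.8 kcal/mol: no molecule is gained or lost, so almost none of the free motion becomes vibration, or vibration free motion; the rest of the correction, +0.4 kcal/mol, is zero-point energy and thermal enthalpy. Leaving the class aside and counting all 17,607 computed steps in which one molecule becomes another, none larger than 26 non-hydrogen atoms, the middle one of the corrections is +0.1 kcal/mol; four in five stay between -1.6 kcal/mol and +3.1 kcal/mol; for a step whose class is not counted, that gives the rule by the count of molecules: the electronic reaction energy as it stands, margin 3.0 kcal/mol. Taken by itself, this class has 141 counted steps with a median correction of +1.3 kcal/mol, and +0.5 kcal/mol to +2.2 kcal/mol holds four in five; the step told here stands at the upper end of that range. For a further step of the class: add 1.3 kcal/mol to its electronic reaction energy to obtain the one in free energy; margin 0.9 kcal/mol, and at least four in five of the counted corrections lie that near the median; the margins told here describe the correction's spread, not the reaction energy's accuracy; this class's margin exceeds half of its median correction (0.9 kcal/mol against 1.3 kcal/mol): four in five counted steps are corrected the same way, by anything from +0.5 kcal/mol to +2.2 kcal/mol, so the class's rule gives the sign rather than the amount. Here the rule by the count of molecules leaves -43.6 kcal/mol as it stands, and the calculation gives -41.4 kcal/mol: a gap of 2.2 kcal/mol, inside that rule's margin of 3.0 kcal/mol. With the class's median instead, -43.6 kcal/mol plus 1.3 kcal/mol makes -42.3 kcal/mol, 0.9 kcal/mol away from the computed -41.4 kcal/mol, inside the class's margin of 0.9 kcal/mol; of the two the class's rule lands nearer.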